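On seeing `c1ccc([C:3]#[N+:8][CH2-:4])cc1.C[C:1]#[C:2]C(F)(F)F>>C[C:1]1=[C:2](C(F)(F)F)[C:3](c2ccccc2)=[N:8][CH2:4]1`, the forecaster thought of an electron-rich dipole meeting an electron-poor alkyne. As drawn, from left to right, this step is a 1,3-dipolar cycloaddition of a nitrile ylide to an alkyne. Of the two molecules, partner A is `[CH2-:4][N+:8]#[C:3]c1ccccc1`, which bears C3, C4 and N8, and partner B is `C[C:1]#[C:2]C(F)(F)F`, which bears C1 and C2. In partner A the phenyl ring sits on C3, and C4 is the methylene end. In partner B the methyl group sits on C1 and the trifluoromethyl group on C2. Two bonds form, C3-C2 and C4-C1. The product is a five-membered ring.

What should this pairing do at each end of the new ring? The forecaster reasoned, probably mistakenly, that the occupied orbital of the ylide would have its largest coefficient on C4; in such a nitrile ylide that coefficient is usually placed on the nitrile carbon, C3. The forecaster argued that the trifluoromethyl group would polarize the alkyne and make C1 the more electrophilic carbon. The forecaster concluded that C4 with C1 would be the dominant interaction, and that C3-C2 would form more as a consequence of the ring closure. A clearly shorter C4-C1 than C3-C2 should therefore mark the saddle point.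

And what should the pairing mean for the energy? The forecaster expected an electron-rich dipole and an electron-poor alkyne to keep the barrier low. The forecaster reasoned that a large release of energy would place the transition state on the early side.

Start with the methylene end of the dipole. The optimised structure has C4-C1 measuring 2.52 Å at the transition state. The forecast of 2.25 Å for C4-C1 proved 0.27 Å too short.

At the other end of the new ring stands C3-C2 measuring 2.48 Å. The forecast of 2.55 Å for C3-C2 proved 0.07 Å too long, which counts as a hit. Set side by side, C3-C2 at the transition state, 2.48 Å, is shorter than C4-C1, 2.52 Å. In the product the same two bonds stand at C3-C2 measuring 1.49 Å at the product end of the path and C4-C1 measuring 1.50 Å.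

How much energy is at stake? The level is ωB97M-V/def2-TZVP//B3LYP-D3(BJ)/def2-SVP in the gas phase, the energies are given in electronic energy and a barrier is counted from the separated molecules, unless something else is named. For the whole step the calculation arrives at a reaction energy that comes to -97.3 kcal/mol in electronic energy between the separate, relaxed molecules of the two sides at ωB97M-V/def2-TZVP//B3LYP-D3(BJ)/def2-SVP in the gas phase. And how high is the climb to the saddle point? In the calculation, keeping the structures of the saddle point and of the minima on both sides as B3LYP-D3(BJ)/def2-SVP gave them, the barrier in electronic energy above the separated molecules in the gas phase is 6.1 kcal/mol at B3LYP/6-31G(d), 4.8 kcal/mol at M06-2X/def2-TZVP, 6.2 kcal/mol at ωB97X-D/def2-TZVP and 4.4 kcal/mol at ωB97M-V/def2-TZVP. The blind forecast of 11.0 kcal/mol for the barrier in electronic energy above the separated molecules at ωB97M-V/def2-TZVP//B3LYP-D3(BJ)/def2-SVP in the gas phase proved 6.6 kcal/mol too high.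

What does the saddle point ask of each partner? Each one has to deform on the way there. The electronic distortion energy of partner A at B3LYP-D3(BJ)/def2-SVP in the gas phase, 7.8 kcal/mol, and that of partner B, 8.5 kcal/mol, are about the same. Once the two stand in those shapes, they meet with an electronic interaction energy of -15.7 kcal/mol between the two distorted partners at the transition state at B3LYP-D3(BJ)/def2-SVP in the gas phase.

Which pair of orbitals stands closer? Partner A brings the HOMO of partner A at -5.4 eV at B3LYP-D3(BJ)/def2-SVP and the LUMO of partner A at -1.6 eV at B3LYP-D3(BJ)/def2-SVP. Partner B brings the HOMO of partner B at -8.2 eV at B3LYP-D3(BJ)/def2-SVP and the LUMO of partner B at 0.1 eV at B3LYP-D3(BJ)/def2-SVP. The gap from the HOMO of partner A to the LUMO of partner B at B3LYP-D3(BJ)/def2-SVP, 5.5 eV, is smaller than the gap from the HOMO of partner B to the LUMO of partner A at B3LYP-D3(BJ)/def2-SVP, 6.6 eV.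

How much electron density has moved by the saddle point, and how far have the bonds come? For these questions, by bond order is meant the Wiberg bond order in the IAO basis, by charge the IAO charge, at B3LYP-D3(BJ)/def2-SVP. Partner A has given up 0.15 e of charge at the transition state, and partner B has taken up 0.15 e of charge at the transition state.

Now the new bonds themselves. The bond order of C3-C2 at the transition state, 0.18, and that of C4-C1, 0.19, are about the same. The same structure carries C2-C1 with a bond order of 2.56 at the transition state and C4-N8 with a bond order of 1.49. Counted bond by bond, C3-C2 has covered 17% of the way to its product bond order, and C4-C1 has covered 18% of the way to its product bond order. C4-C1 and C3-C2 are about equally far along at the transition state. The two forming bonds have made 17% of their change in bond order on average at the transition state. For the path as a whole, along the path the bonds change in one stage.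

On the position of the transition state, the blind forecast that the transition state would be early holds: this is an early transition state.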